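Student: How high is the barrier for splitting this ring, and by how much does the number move when the level changes?

Start with the bonds. In `C[CH:1]1[N:9]=[CH:5][CH:2](N)[CH2:6]1` two ring bonds have to go: C2-C5 breaks and C1-C6 breaks. Read the labels with me. C2 carries the amino group and is joined to C5 and to C6. C1 carries the methyl group and is joined to C6 and to N9. Once those two bonds are gone, C2 and C6 stay joined and leave as `N[CH:2]=[CH2:6]`, where C2-C6 rises to a double bond. The atoms C1, N9 and C5 stay joined as the other fragment, `C[CH:1]=[N+:9]=[CH-:5]`, where C1-N9 rises to a double bond; as drawn, N9 bears a positive formal charge there and C5 a negative one. At the saddle point the reacting atoms form a ring of five atoms.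

The saddle point and the minima on both sides of it were optimised at B3LYP-D3(BJ)/def2-SVP in the gas phase; each other level enters as a single point on those geometries. A convention before any energy: unless something else is named, an energy here is an electronic energy at B3LYP-D3(BJ)/def2-SVP in the gas phase, and a barrier is counted from the minimum at the reactant end of the path.

How much must be paid to open two ring bonds in the same step, and what does each level say? Going through the levels by name, the barrier in electronic energy above the minimum at the reactant end of the path in the gas phase, always with the saddle point and the minima on both sides as optimised at B3LYP-D3(BJ)/def2-SVP, comes to 70.3 kcal/mol at B3LYP-D3(BJ)/def2-SVP, 70.4 kcal/mol at B3LYP/def2-SVP, 77.4 kcal/mol at M06-2X/def2-TZVP and 80.4 kcal/mol at ωB97M-V/def2-TZVP.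

What does the dispersion term do to this number? Here at B3LYP-D3(BJ)/def2-SVP, in electronic energy, the D3(BJ) dispersion term moves the barrier, counted from the minimum at the reactant end of the path, by 0.1 kcal/mol, which counts as about the same.

What does the split itself cost at the geometry's own level? The fragments lie at a 54.6 kcal/mol reaction energy in electronic energy between the minima at the two ends of the path at B3LYP-D3(BJ)/def2-SVP in the gas phase. With the dispersion term left out comes a 52.4 kcal/mol reaction energy in electronic energy between the minima at the two ends of the path at B3LYP/def2-SVP//B3LYP-D3(BJ)/def2-SVP in the gas phase. Next stands a 60.6 kcal/mol reaction energy in electronic energy between the minima at the two ends of the path at M06-2X/def2-TZVP//B3LYP-D3(BJ)/def2-SVP in the gas phase. The remaining level yields a 63.9 kcal/mol reaction energy in electronic energy between the minima at the two ends of the path at ωB97M-V/def2-TZVP//B3LYP-D3(BJ)/def2-SVP in the gas phase.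

Now your second question, the shifts of the barrier against the geometry's own level. For the one, set against B3LYP-D3(BJ)/def2-SVP, M06-2X/def2-TZVP//B3LYP-D3(BJ)/def2-SVP raises the barrier, counted from the minimum at the reactant end of the path, by 7.1 kcal/mol, both in electronic energy in the gas phase. For the other, set against B3LYP-D3(BJ)/def2-SVP, ωB97M-V/def2-TZVP//B3LYP-D3(BJ)/def2-SVP raises the barrier, counted from the minimum at the reactant end of the path, by 10.1 kcal/mol, both in electronic energy in the gas phase.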